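Question: what has to change in the step `Fc1ccc([C:7]2(c3ccc(F)cc3)[N:3]=[N:4][CH2:2][S:5]2)cc1>>Fc1ccc([C-:7](c2ccc(F)cc2)[S+:5]=[CH2:2])cc1.[N:3]#[N:4]`, and what do its computed barriers say about a next step of its class?

Two bonds have to break, C2-N4 and N3-C7; every other bond that changes joins atoms already bonded in the reactant. As drawn, from left to right, this step is a loss of dinitrogen from a 2,5-dihydro-1,3,4-thiadiazole to a reactive thiocarbonyl ylide, which goes on to a thiirane in the Barton-Kellogg olefination.

The reactant `Fc1ccc([C:7]2(c3ccc(F)cc3)[N:3]=[N:4][CH2:2][S:5]2)cc1` holds a ring of five atoms: C7, N3, N4, C2 and S5, in that order. C7 is a saturated carbon with four bonds: one to N3, one to S5 and two to phenyl rings, each of which carries a fluorine para to C7. N3 and N4 are joined by a double bond. C2 is a methylene group with two hydrogens, and S5 is a neutral sulfur with two single bonds. Cutting C2-N4 and N3-C7 opens the ring on both sides of the nitrogen pair, and N3 and N4 depart as one molecule, `[N:3]#[N:4]`, in which N4-N3 rises to a triple bond. The other fragment, `[CH2:2]=[S+:5][C-:7](c1ccc(F)cc1)c1ccc(F)cc1`, is an open chain: C2-S5 rises to a double bond, S5 bears a formal positive charge, and C7 bears a formal negative charge beside its two fluorinated rings.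

On geometries from B3LYP-D3(BJ)/def2-SVP throughout: electronic energies in the gas phase, with barriers from the reactant at its lowest located minimum. This step's barrier is 19.6 kcal/mol at B3LYP-D3(BJ)/def2-SVP and 15.5 kcal/mol at B3LYP-D3(BJ)/def2-TZVP: it moves by -4.1 kcal/mol. The median move among 36 steps of its class computed alike is -4.2 kcal/mol; eight of ten of those steps lie between -5.2 kcal/mol and -3.7 kcal/mol: this step lies inside that span. The barrier at B3LYP-D3(BJ)/def2-TZVP of a next step computed alike is estimated by its barrier at B3LYP-D3(BJ)/def2-SVP with the class's median added, give or take 1.0 kcal/mol: in the class itself that held for eight of ten or more of the steps. The bare distance between this step's two barriers is 4.1 kcal/mol; the sum with the median is 15.4 kcal/mol, 0.1 kcal/mol the distance left: within the allowance. This step belongs to the 36 steps counted.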